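Begin with what the drawing alone can vouch for: `N#CCC[C@:5]1([Cl:4])[N:1]=[N:7]1>>N#CCC[C:5][Cl:4].[N:1]#[N:7]`. C5 carries a chlorine atom, Cl4, and a chain of two methylene groups that ends in a cyano group. C5 also closes a three-membered ring with N1 and N7, and a double bond joins N1 and N7. On the right-hand side, C5 holds the chlorine and the chain and nothing else, while N1 and N7 have left as a separate molecule with a triple bond between them. The step drawn here, read from left to right, is a loss of dinitrogen from a diazirine to a carbene.

The bookkeeping is short. C5-N1 breaks, C5-N7 breaks, and N1-N7 rises to a triple bond. The drawing leaves the rest open. Is there an intermediate between the ring and the two products? What do the two ring bonds look like at the top of the path? Where does that point lie? And what does the passage cost?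

The intermediate comes up for inspection straight away: the path runs in one stage. Next, what do the two ring bonds measure at the outset? The path begins with C5-N1 measuring 1.45 Å at the reactant end of the path and C5-N7 measuring 1.45 Å. Is the structure at the top a genuine saddle point? The optimised geometry has a single imaginary frequency of 505i cm-1. Its ring bonds then have to be looked at one by one, and the calculation finds C5-N1 at 1.76 Å and C5-N7 at 2.07 Å at the transition state.

Lengths are one measure, and a careful reader wants a second. By bond order is meant the Wiberg bond order in the IAO basis, by charge the IAO charge, at B3LYP-D3(BJ)/def2-SVP. How much bonding remains between C5 and each nitrogen? The bond order of C5-N1 at the transition state, 0.63, is larger than that of C5-N7, 0.50. How far has each bond travelled from its starting value? C5-N1 has made 34% of its change in bond order at the transition state, and C5-N7 has made 48% of its change in bond order. The two ring bonds can also be set against each other in one figure, and the calculation gives a synchronicity of 0.84 at the transition state. What of the bond between the two nitrogens? The saddle point has N1-N7 with a bond order of 2.41 at the transition state.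

Does charge move as the ring opens? Look at the carbon atom, which the nitrogens are leaving. The path starts with 0.15 e on C5 at the reactant end of the path and reaches -0.05 e on C5 at the transition state.

Where does this structure stand between reactant and products? The transition state is central.

Only now is it fair to ask about energy. Unless something else is named, an energy here is an electronic energy at ωB97M-V/def2-TZVP on geometries from B3LYP-D3(BJ)/def2-SVP in the gas phase, and a barrier is counted from the reactant at its lowest located minimum. How high is the climb to the saddle point? The calculation gives a barrier in electronic energy above the reactant at its lowest located minimum at ωB97M-V/def2-TZVP//B3LYP-D3(BJ)/def2-SVP in the gas phase that comes to 34.1 kcal/mol. And where does the step end, once the carbene and dinitrogen stand apart? It closes with an 8.4 kcal/mol reaction energy in electronic energy between the separate, relaxed molecules of the two sides at ωB97M-V/def2-TZVP//B3LYP-D3(BJ)/def2-SVP in the gas phase.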